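Question: how does the barrier for the rearrangement of `C=C(O)[C:4]1([CH:5]=[O:2])[CH:3]=[N:1]1` to `C=C(O)c1cocn1` change when the same stationary points are evaluated at other levels?

At the saddle point the reacting atoms form a ring of four atoms: C3, C4, C5 and O2. With labels the reaction is `C=C(O)[C:4]1([CH:5]=[O:2])[N:1]=[CH:3]1>>C=C(O)[c:4]1[n:1][cH:3][o:2][cH:5]1`. In the reactant, C4 belongs to a three-membered ring with N1 and C3, and it carries the aldehyde group whose atoms are C5 and O2. The hydroxyvinyl group on C4 is drawn identically on both sides and takes no part. To reach the product, C3-O2 forms and C4-C3 breaks. The small ring is opened in this way, and C3 now stands between N1 and O2 in a five-membered ring made of C4, N1, C3, O2 and C5.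

The saddle point and the minima on both sides of it were optimised at B3LYP-D3(BJ)/def2-SVP in the gas phase; each other level enters as a single point on those structures. A convention comes ahead of the energies: unless something else is named, an energy here is an electronic energy at B3LYP-D3(BJ)/def2-SVP in the gas phase, and a barrier is counted from the minimum at the reactant end of the path.

How high is the climb at the geometry's own level? For this step the calculation finds a barrier of 41.2 kcal/mol in electronic energy above the minimum at the reactant end of the path at B3LYP-D3(BJ)/def2-SVP in the gas phase. What do the other three levels give on the same structures? Taking the level of like name next, one obtains a barrier of 41.0 kcal/mol in electronic energy above the minimum at the reactant end of the path at B3LYP/def2-SVP//B3LYP-D3(BJ)/def2-SVP in the gas phase. The following level yields a barrier of 45.9 kcal/mol in electronic energy above the minimum at the reactant end of the path at M06-2X/def2-TZVP//B3LYP-D3(BJ)/def2-SVP in the gas phase. The remaining one returns a barrier of 44.2 kcal/mol in electronic energy above the minimum at the reactant end of the path at ωB97M-V/def2-TZVP//B3LYP-D3(BJ)/def2-SVP in the gas phase.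

Where does the product minimum lie relative to the reactant minimum? The geometry's own level has a reaction energy in electronic energy between the minima at the two ends of the path at B3LYP-D3(BJ)/def2-SVP in the gas phase that comes to -44.7 kcal/mol. Its near namesake has a reaction energy in electronic energy between the minima at the two ends of the path at B3LYP/def2-SVP//B3LYP-D3(BJ)/def2-SVP in the gas phase that comes to -45.3 kcal/mol. Then comes a reaction energy in electronic energy between the minima at the two ends of the path at M06-2X/def2-TZVP//B3LYP-D3(BJ)/def2-SVP in the gas phase that comes to -42.8 kcal/mol. The series closes with a reaction energy in electronic energy between the minima at the two ends of the path at ωB97M-V/def2-TZVP//B3LYP-D3(BJ)/def2-SVP in the gas phase that comes to -42.8 kcal/mol.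

How much does the barrier move against the geometry's own level, in the same order of levels? In electronic energy in the gas phase, the change from B3LYP-D3(BJ)/def2-SVP to B3LYP/def2-SVP//B3LYP-D3(BJ)/def2-SVP moves the barrier, counted from the minimum at the reactant end of the path, by 0.2 kcal/mol, which counts as about the same. In electronic energy in the gas phase, the change from B3LYP-D3(BJ)/def2-SVP to M06-2X/def2-TZVP//B3LYP-D3(BJ)/def2-SVP raises the barrier, counted from the minimum at the reactant end of the path, by 4.7 kcal/mol. In electronic energy in the gas phase, the change from B3LYP-D3(BJ)/def2-SVP to ωB97M-V/def2-TZVP//B3LYP-D3(BJ)/def2-SVP raises the barrier, counted from the minimum at the reactant end of the path, by 3.0 kcal/mol.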